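`[Pd+:3]([c:1]1nnc(-c2ccccc2)c(c1C#N)-c1ccccc1)(<-[OH:4][B-:6]1(OCCO1)[c:5]1ccc(cc1)F)<-[P:2](C(C)(C)C)(C(C)(C)C)C(C)(C)C`

Next to the metal Pd3 sit the pyridazine aryl at C1, with its nitrile and its pair of phenyl rings, the phosphorus P2 and the hydroxyl oxygen O4. The step reads `[Pd+:3]([c:1]1nnc(-c2ccccc2)c(c1C#N)-c1ccccc1)(<-[OH:4][B-:6]1(OCCO1)[c:5]1ccc(cc1)F)<-[P:2](C(C)(C)C)(C(C)(C)C)C(C)(C)C>>[Pd:3](<-[P:2](C(C)(C)C)(C(C)(C)C)C(C)(C)C)([c:5]1ccc(cc1)F)([c:1]1c(C#N)c(c(-c2ccccc2)nn1)-c1ccccc1)<-[OH:4][B:6]1OCCO1` P2 belongs to tri-tert-butylphosphine. O4 also holds the boron B6, which carries a glycol ring and, through C5, the fluorophenyl group. The drawing leaves it out, but C5 bridges B6 and Pd3 from the start. The step is an aryl transfer from boron to palladium (a transmetalation). Pd3-C5 forms and C5-B6 breaks. Both geometries and energies rest on a neural network potential, OrbMol v2.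

The forecaster saw a cationic metal made strongly electrophilic by the electron-poor aryl at C1, facing an electron-rich borate held through O4, with C5 already leaning into the open site opposite P2. The ring through Pd3, O4, B6 and C5 looked preorganized, and the forecaster took the step to be mainly a shift of the electron pair of the C5-B6 bond onto the metal. The barrier looked low to the forecaster, with a good carbon nucleophile meeting a good acceptor, although ring strain and the poor position opposite the strongly donating phosphine kept it from vanishing. The step looked clearly downhill, as charge separation collapsed in the gas phase, a strong metal-aryl bond formed and the neutral boron gained oxygen donation from its glycol ring. The weak remaining contact from O4 to palladium and the crowding of two aryls beside the phosphine seemed to take back part of that gain. At the transition state the forecaster pictured Pd3-C5 almost bonded and C5-B6 stretched, an early-to-middle transition state for an exothermic step.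

Now to what the calculation found. Barriers count from the starting minimum, in gas-phase electronic energy. The path crosses a saddle point 9.1 kcal/mol above the start. One initial conformer underlies the barrier. For the barrier the forecast was 8.0 kcal/mol, 1.1 kcal/mol too low. The step ends 5.0 kcal/mol below its start. That leaves 14.1 kcal/mol for the reverse step. The guess for end minus start, -15.0 kcal/mol, came out 10.0 kcal/mol too low. The potential imitates ωB97M-V in def2-TZVPD.

Turning to the atoms themselves, the bond being made comes first. In the form it leaves Pd3-C5 is 2.38 Å, at the transition state 2.15 Å, in the form it reaches 2.03 Å. For the forming bond at the saddle point the guess came to 2.22 Å, 0.07 Å too long. The bond being broken comes next. C5-B6 goes from 1.64 Å in the form it leaves to 1.99 Å in the transition structure. The guess for the breaking bond at the saddle point, 1.82 Å, was 0.17 Å too short. The angle Pd3-C5-B6 passes from 85° in the form it leaves to 78° at the saddle point. At the transition state the four atoms on Pd3 pair off, C5 across from P2 and O4 across from C1. The remaining contacts on the metal complete the picture. Pd3-P2 runs from 2.34 Å in the form it leaves to 2.39 Å in the transition state and to 2.47 Å in the form it reaches, and Pd3-O4 passes from 2.13 Å in the form it leaves to 2.17 Å in the transition state. Pd3-C1 measures 1.96 Å in the transition structure, against 1.95 Å in the form it leaves and 1.95 Å in the form it reaches. In the form it leaves the angle C1-Pd3-O4 is 167°, at the saddle point 163°, in the form it reaches 161°. One last note for anyone planning this coupling. This is a single step of the cycle, from a complex taken as already formed.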